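Which bonds change in the step `CC(C)C[C@@H:2]1[C:3](C)=[CH:8][C:7]1=O>>CC(C)C/[CH:2]=[C:3](\C)[CH:8]=[C:7]=O`, and how high is its barrier?

The reactant is a ketone with a four-membered ring. C7 is the carbonyl carbon, and its two ring neighbours are C8 and C2. C8 carries one hydrogen and stands in the ring double bond to C3. C3 carries the methyl group. C2 is the saturated ring carbon: it carries one hydrogen and the isobutyl chain, it is a stereocentre as drawn, and it is bonded to both C3 and C7.

The product has no ring, and its carbon chain runs from C2 through C3 and C8 to C7. The bond that has to go is therefore the ring bond between the carbonyl carbon and the saturated carbon. C7-C2 breaks. No bond forms between atoms that stood apart in the reactant, and no hydrogen moves, so reactant and product are isomers.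

Two electron pairs shift around the ring as drawn. The pair of the broken bond is placed between C2 and C3, so C3-C2 rises to a double bond. The pair of the ring double bond is placed between C8 and C7, so C8-C3 drops to a single bond and C7-C8 rises to a double bond.

C7 keeps its double bond to oxygen and carries two double bonds in the product, which is a ketene. C2, C3, C8 and C7 form a row of alternating double and single bonds. In the product C2 is a double-bond carbon with one hydrogen and the isobutyl chain, and the stereocentre is gone. As drawn, the methyl group and the isobutyl chain stand on the same side of the new double bond.

No structure was relaxed in a solvent: each number there rests on single points at the gas-phase geometries and is set against the gas phase; energies are electronic, at B3LYP-D3(BJ)/def2-SVP, the barrier counted from the minimum at the reactant end of the path; 0.5 kcal/mol or less counts as about the same.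

The calculation gives this ring opening a barrier of 24.5 kcal/mol in the gas phase.

Acetonitrile raises the barrier by 1.7 kcal/mol in the conductor-like model and raises it by 1.9 kcal/mol in SMD.

The carbonyl oxygen stays bonded to C7 at both ends of the path.

Toluene raises the barrier by 0.9 kcal/mol in the conductor-like model and raises it by 1.1 kcal/mol in SMD.

Of the two solvents in the conductor-like model, acetonitrile gives the higher barrier, by 0.8 kcal/mol.

By charge is meant the IAO charge.

The labelled atoms are, as drawn, the ring carbons C2, C3, C7 and C8: C7-C2 breaks, C7-C8 and C3-C2 rise to double bonds, and C8-C3 drops to a single bond.

At the transition state the labelled atoms bear 0.15 e more charge, signs aside, than at the reactant end of the path.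

Of every 100 steps computed alike whose labelled atoms bear over 0.10 e more charge, signs aside, at the transition state, acetonitrile in the conductor-like model lowers the barrier in 64, leaves it about the same in 21 and raises it in 15: this step is one of the 15 with the higher barrier; in SMD acetonitrile raises this step's barrier.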